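The bonds to be made and broken are named by the atom labels of the reaction as drawn, `CC[S:7]([CH2:8][CH3:9])=[N:2]S(=O)(=O)c1ccc(F)cc1>>[CH2:9]=[CH2:8].CC[S:7][NH:2]S(=O)(=O)c1ccc(F)cc1`. As drawn, from left to right, this step is a syn elimination of a sulfilimine over five centres, the nitrogen taking the beta hydrogen, giving an alkene and a sulfenamide. On the left stands one molecule, the sulfilimine, in which sulfur S7 bears two ethyl groups and a doubly bonded nitrogen, N2. N2 carries the para-fluorophenylsulfonyl group. One of the two ethyl groups supplies the reacting carbons: C8 is its methylene carbon, attached to S7, and C9 is its methyl carbon, which carries H9 and two further hydrogens. The five centres are H9, C9, C8, S7 and N2. On the right stand two molecules. One is ethene, built from C8 and C9, with two hydrogens on each carbon. The other is the sulfenamide, in which S7 bears the remaining ethyl group and N2 bears the former H9. H9 changes partner: H9-C9 breaks and H9-N2 forms as the new bond on the product side. C8-S7 breaks, and this separates the two-carbon fragment from sulfur. C9-C8 rises to a double bond. C9 is thus a methyl carbon on the left and a methylene end on the right. The sulfur-nitrogen bond is drawn double in the sulfilimine and single in the sulfenamide. No formal charge is drawn on any atom on either side. Both reaction energies are taken between the separate, relaxed molecules of the two sides, the reactant side's energy being taken off the product side's; the geometries, the harmonic frequencies and the energies all come from one level, B3LYP-D3(BJ)/def2-SVP in the gas phase; the class is one in which one molecule becomes two; each species counts as an ideal gas at 1 atm, 298.15 K; what is called the entropy term is minus the temperature times the change of entropy: plus where entropy is lost, minus where it is gained. For this step the calculation gives a reaction energy of 1.5 kcal/mol in electronic energy and of -12.3 kcal/mol in free energy: its correction is -13.8 kcal/mol. One molecule ends as two, so vibration has turned into free motion: the entropy term alone comes to -11.8 kcal/mol; the rest of the correction, -2.0 kcal/mol, is zero-point energy and thermal enthalpy. For the 8,900 computed steps of whatever class in which one molecule becomes two, the largest with 27 non-hydrogen atoms, the median correction is -15.2 kcal/mol, four in five from -17.1 kcal/mol to -13.4 kcal/mol; a step of an unknown class can go by the rule by the count of molecules: take 15.2 kcal/mol off its electronic reaction energy, with a margin of 1.9 kcal/mol. The margin is too narrow for some kinds of splitting, though, which take off about 18 kcal/mol. In this class by itself 95 steps are counted: a median correction of -13.7 kcal/mol, with four in five from -15.0 kcal/mol to -13.3 kcal/mol; the step told here stands inside that range. The class's rule gives a further step's reaction energy in free energy as its electronic reaction energy less 13.7 kcal/mol, and its margin is 1.3 kcal/mol, and at least four in five of the counted corrections lie that near the median; what the margin covers is the correction's spread, not the error of a reaction energy. This step by the count of molecules: -13.7 kcal/mol, against -12.3 kcal/mol from the calculation, a gap of 1.4 kcal/mol, inside the count's margin of 1.9 kcal/mol. By the class's rule the estimate is 1.5 kcal/mol less 13.7 kcal/mol, or -12.2 kcal/mol: a gap of 0.1 kcal/mol to the computed -12.3 kcal/mol, inside that rule's margin of 1.3 kcal/mol; of the two the class's rule lands nearer.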